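`C[Si](C)(C)[N:5]=[N+:9]=[N-:1].C/[CH:2]=[CH:8]/C=O`

As drawn, three groups stand on or next to the reacting atoms: a trimethylsilyl group on N5 of the azide, a methyl group on C2 of the alkene and an aldehyde group on C8 of the alkene: `C[Si](C)(C)[N:5]=[N+:9]=[N-:1].C/[CH:2]=[CH:8]/C=O>>C[Si](C)(C)[N:5]1[N:9]=[N:1][C@H:8](C=O)[C@H:2]1C`. As drawn, from left to right, this step is a 1,3-dipolar cycloaddition of an azide to an alkene.

The azide `C[Si](C)(C)[N:5]=[N+:9]=[N-:1]` is a chain of three nitrogen atoms. N5 carries the silicon atom, and the silicon atom carries three methyl groups. N9 stands in the middle of the chain and bears the formal positive charge; N1 stands at the free end and bears the formal negative charge. N5-N9 and N9-N1 are both drawn as double bonds. The alkene `C/[CH:2]=[CH:8]/C=O` has one carbon-carbon double bond, C2-C8, with one hydrogen on each of its two carbons. C2 carries the methyl group. C8 carries the aldehyde group through that group's carbonyl carbon, and the two groups are drawn trans across the double bond. The carbonyl group itself stands outside the bonds that change.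

Two new bonds link the two molecules. N5-C2 forms between the silicon-bearing nitrogen and the methyl-bearing carbon, and N1-C8 forms between the free end of the azide and the carbon that bears the aldehyde group. N5-N9 drops to a single bond and C2-C8 drops to a single bond, while N9-N1 is drawn double on both sides of the arrow. What is new in the product `C[Si](C)(C)[N:5]1[N:9]=[N:1][C@H:8](C=O)[C@H:2]1C` is its five-membered ring of N5, N9, N1, C8 and C2, which bears no formal charges. In that ring N5 keeps the silicon atom, C2 keeps the methyl group and C8 keeps the aldehyde group, and C2 and C8 are now drawn as stereocentres.

Counted from the separated molecules: electronic energies, gas phase, geometries from B3LYP-D3(BJ)/def2-SVP throughout. The barrier of this step: 21.4 kcal/mol at M06-2X/def2-TZVP; 18.8 kcal/mol at ωB97M-V/def2-TZVP; the move, -2.6 kcal/mol. For that change the class's median is -2.4 kcal/mol over 443 steps computed alike; eight of ten lie between -2.7 kcal/mol and -1.9 kcal/mol; this step lies inside that span. In eight of ten or more of these steps the class's median, added to the barrier at M06-2X/def2-TZVP, gave the barrier at ωB97M-V/def2-TZVP to within 0.5 kcal/mol: on a next step of the class computed alike allow for that much. Held against this step: the sum, 19.0 kcal/mol, lies 0.2 kcal/mol from the barrier at ωB97M-V/def2-TZVP, 18.8 kcal/mol: inside the allowance.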